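`COC(=O)[N-:1]/[N+:8](C)=[N:2]/C.N#CC[CH:7]=[CH2:9]>>COC(=O)[N:1]1[N:8](C)[N:2](C)[CH2:9][C@@H:7]1CC#N`

`C/[N:2]=[N+:8](\C)[N-:1]C(=O)C(F)(F)F.N#CC[CH:7]=[CH2:9]>>C[N:2]1[N:8](C)[N:1](C(=O)C(F)(F)F)[C@H:7](CC#N)[CH2:9]1`

The pair shown is made of two reactions of a single class: each time, from left to right as drawn, a 1,3-dipolar cycloaddition of an azimine to an alkene.

One group separates the two drawings: the methoxycarbonyl member has a methoxycarbonyl group on N1, and the trifluoroacetyl member has a trifluoroacetyl group in that position. The left-hand side of each reaction holds two molecules. One is the azimine, an open chain of three nitrogens, N1, N8 and N2. N1 carries the negative charge and the changed group, N8 carries the positive charge and a methyl group, and N2 carries a methyl group and a double bond to N8. The other molecule is the alkene, with a methylene end at C9 and a cyanomethyl group on C7. The right-hand side of each reaction holds one molecule, a ring of five atoms that runs N1, N8, N2, C9, C7 and closes back onto N1. It carries no formal charges. Two bonds are new on that side: N2-C9 forms, and N1-C7 forms. No bond is lost outright, but two double bonds go: N2-N8 drops to a single bond, and C9-C7 drops to a single bond. The changed group sits directly on N1, an atom whose bonds change, on both sides of the arrow. On the left N1 is the end of the nitrogen chain; on the right it is a ring atom.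

The same structures, those optimised at B3LYP-D3(BJ)/def2-SVP, are used at both levels; one definition serves both members: right-hand side less left-hand side, taken between the separate, relaxed molecules of the two sides; the four reaction energies are electronic energies, computed for the gas phase; lower means further towards the negative; at 1.0 kcal/mol or less apart, two reaction energies are too close to call. For the reaction energy at B3LYP-D3(BJ)/def2-SVP the calculation returns -47.9 kcal/mol for the methoxycarbonyl member and -47.3 kcal/mol for the trifluoroacetyl member: too close to call, the difference being 0.6 kcal/mol. The methoxycarbonyl member has a reaction energy of -48.3 kcal/mol at ωB97M-V/def2-TZVP, the trifluoroacetyl member one of -47.1 kcal/mol: the methoxycarbonyl member is lower in reaction energy by 1.2 kcal/mol. On paper, the trifluoroacetyl member's reaction forwards and the methoxycarbonyl member's backwards add up to an exchange, whose energy is the trifluoroacetyl member's reaction energy less the methoxycarbonyl member's. The shifts from B3LYP-D3(BJ)/def2-SVP to ωB97M-V/def2-TZVP are -0.4 kcal/mol (the methoxycarbonyl member) and +0.2 kcal/mol (the trifluoroacetyl member); that takes the difference from +0.6 kcal/mol to +1.2 kcal/mol: a change of 0.6 kcal/mol. The count for this class covers 300 pairs built from 222 reactions: this change of level shifts a reaction energy by 1.4 kcal/mol and the difference within a pair by 0.8 kcal/mol, median sizes; in eight pairs out of ten the difference changes by at most 1.4 kcal/mol; 235 pairs can be ranked at B3LYP-D3(BJ)/def2-SVP, and at ωB97M-V/def2-TZVP the ranking is unchanged in 214, reversed in none and lost, as too close, in 21; this pair is one of the pairs counted for the class. Given a further pair from this class, carry the difference at B3LYP-D3(BJ)/def2-SVP over unchanged; eight times out of ten the difference at ωB97M-V/def2-TZVP lies within 1.4 kcal/mol of that; in 214 of the 235 ranked pairs the lower member stays the same; a difference changes by 0.8 kcal/mol in the median, a reaction energy on its own shifts by 1.4 kcal/mol: more, though not twice as much; what is measured is the change of level, not the error of either level. This pair: a change of 0.6 kcal/mol in the difference, within the 1.4 kcal/mol that covers eight pairs in ten; no ranking can be given at B3LYP-D3(BJ)/def2-SVP; at ωB97M-V/def2-TZVP the methoxycarbonyl member is the lower.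

How often such an estimate holds was counted on some computed cases of the class; for further cases it may hold less often.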